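The 3-pyridyl member: `c1cncc([N+:3](=[CH2:1])[CH-:4]/[CH:10]=[CH:5]\[CH3:8])c1>>c1cncc([N:3]([CH3:1])/[CH:4]=[CH:10]\[CH:5]=[CH2:8])c1`. The 2-furyl member: `c1coc([N+:3](=[CH2:1])[CH-:4]/[CH:10]=[CH:5]\[CH3:8])c1>>c1coc([N:3]([CH3:1])/[CH:4]=[CH:10]\[CH:5]=[CH2:8])c1`.

The pair shown is made of two reactions of a single class: each time, from left to right as drawn, a [1,6] shift of hydrogen from a methyl group, cis to the dipole on the far carbon of the vinyl group, to the methylene end of a vinyl azomethine ylide, giving an N-methyl-1-aminodiene.

Same in both reactions: the named atoms run C1, N3, C4, C10, C5, C8 in that order, and H8 is the hydrogen that changes partner. Left-hand side, each time: the ylide. C1 is a methylene end on N3, N3 carries the formal plus charge, C4 the formal minus charge, and C8 is a methyl group on C5 that holds H8. Right-hand side, each time: the aminodiene, with no formal charges, C1 a methyl group on N3 and C8 a terminal methylene.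

H8-C1 forms and H8-C8 breaks. N3-C1 drops to a single bond, and C5-C10 drops to a single bond. C10-C4 rises to a double bond, and C8-C5 rises to a double bond.

The one group changed is the ring. The 3-pyridyl member carries a six-membered ring holding one nitrogen, the 2-furyl member a five-membered ring holding one oxygen. On both sides of each reaction a ring carbon is bonded directly to N3, and N3 is an atom of N3-C1, so the group sits on an atom whose bonds change. In the 3-pyridyl member one ring carbon separates the ring nitrogen from that attachment carbon; in the 2-furyl member the ring oxygen is bonded to it.

A difference of 1.0 kcal/mol or less is too close to call; above that, the lower reaction energy is the more negative or less positive one; right-hand side less left-hand side, taken between the reactant and the product, each at its lowest located minimum: that is either member's reaction energy; structures are not part of the comparison: reactants and products are those optimised at B3LYP-D3(BJ)/def2-SVP for both levels; gas phase and electronic energy are common to the four reaction energies.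

The 3-pyridyl member has a reaction energy of -25.5 kcal/mol at B3LYP/def2-SVP, the 2-furyl member one of -28.3 kcal/mol: the 2-furyl member is lower in reaction energy by 2.8 kcal/mol.

For the reaction energy at B3LYP-D3(BJ)/def2-SVP the calculation returns -26.1 kcal/mol for the 3-pyridyl member and -28.7 kcal/mol for the 2-furyl member; the 2-furyl member's reaction energy is the lower of the two, by 2.6 kcal/mol.

The difference, the 2-furyl member's reaction energy less the 3-pyridyl member's, is itself a reaction energy: that of a formal exchange, the 2-furyl member's reaction run forwards and the 3-pyridyl member's run backwards.

Between B3LYP/def2-SVP and B3LYP-D3(BJ)/def2-SVP the shifts in reaction energy are -0.6 kcal/mol for the 3-pyridyl member, -0.4 kcal/mol for the 2-furyl member; that takes the difference from -2.8 kcal/mol to -2.6 kcal/mol: a change of 0.2 kcal/mol.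

For 58 counted pairs from 63 reactions of the class, 0.4 kcal/mol is the median size of a difference's change, 1.0 kcal/mol that of a reaction energy's shift; in eight pairs out of ten the change is 1.0 kcal/mol or less; a lower member is named at B3LYP/def2-SVP in 50 pairs; at B3LYP-D3(BJ)/def2-SVP that member stays lower in 49, gives way in none, and the call is too close in 1; this pair is one of the pairs counted for the class.

If a further pair from the class is to be judged, the difference at B3LYP/def2-SVP is kept as the estimate at B3LYP-D3(BJ)/def2-SVP, with 1.0 kcal/mol either way covering eight cases out of ten; the lower member stays the lower in 49 of 50 pairs that can be ranked; single reaction energies are shifted at least twice as much, 1.0 kcal/mol against 0.4 kcal/mol in the median; the counts compare one setting with the other and give no verdict on either level.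

The rule, applied to this pair, misses by 0.2 kcal/mol, within the 1.0 kcal/mol allowed; the ranking is the same both times: the 2-furyl member lies lower at B3LYP/def2-SVP and at B3LYP-D3(BJ)/def2-SVP.

How often such an estimate holds was counted on some computed cases of the class; for further cases it may hold less often.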